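What sits at the reacting atoms of `COC(=O)O[C:6]1=[CH:9][CH:5]=[CH:3][CH2:8][S:7](=O)(=O)[CH2:1]1`? S7 carries two oxo oxygens and is bonded to two methylene carbons, C1 and C8, in a ring of seven atoms. C6, next to C1, bears the oxygen of a methyl carbonate group, and C3, next to C8, bears one hydrogen.

What is the step as drawn? It is `COC(=O)O[C:6]1=[CH:9][CH:5]=[CH:3][CH2:8][S:7](=O)(=O)[CH2:1]1>>COC(=O)O[C:6](/[CH:9]=[CH:5]\[CH:3]=[CH2:8])=[CH2:1].O=[S:7]=O`

The step drawn here, read from left to right, is a cheletropic loss of sulfur dioxide from a 2,7-dihydrothiepine 1,1-dioxide to a hexa-1,3,5-triene whose middle double bond is cis along the chain.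

Which bonds change? C8-S7 and C1-S7 break, and S7 departs with its two oxygens as sulfur dioxide. C6-C1, C5-C9 and C8-C3 each rise to a double bond. C9-C6 and C3-C5 each drop to a single bond.

What is new in the product? The ring is gone. In `[CH2:8]=[CH:3]/[CH:5]=[CH:9]\[C:6](=[CH2:1])OC(=O)OC`, an open chain of six carbons, C1 and C8 are the two methylene ends, each now bearing two hydrogens at a double bond, and C6 bears the carbonate oxygen and a double bond to C1.

Electronic energies in the gas phase, barriers from the reactant at its lowest located minimum; both levels on geometries from B3LYP-D3(BJ)/def2-SVP. This step's barrier reads 18.6 kcal/mol at B3LYP-D3(BJ)/def2-SVP and 34.8 kcal/mol at ωB97M-V/def2-TZVP, a move by +16.2 kcal/mol. The class's own record, 109 steps computed alike: a median move of +16.9 kcal/mol, eight of ten from +16.1 kcal/mol to +17.3 kcal/mol: this step lies inside that span. What carries over to a next step computed alike is the barrier at B3LYP-D3(BJ)/def2-SVP plus the class's median, with an allowance of 0.8 kcal/mol, as an estimate of the barrier at ωB97M-V/def2-TZVP: eight of ten or more of the counted steps lay inside. Two distances for this step: 16.2 kcal/mol between its barriers at B3LYP-D3(BJ)/def2-SVP and at ωB97M-V/def2-TZVP as they stand, 0.7 kcal/mol once the median is added (35.5 kcal/mol): the latter is within the allowance. This step is itself among the 109 steps counted.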